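Look at what the forecaster had in front of it, and at what it lacked. It could see the structures, the bonds that change, the level and the medium. It could see no number from the calculation. You get the same view now: `N1(C(=O)Cn2c[c:1](c(n2)C(F)(F)F)[Cl:2])CCN(c2cc(OC)c(Cl)cc2)CC1.c1c[n-:4]cc1>>C(n1c[c:1](c(C(F)(F)F)n1)-[n:4]1cccc1)C(=O)N1CCN(CC1)c1cc(c(Cl)cc1)OC.[Cl-:2]`. The drawing shows an attack of an anionic nucleophile at a halogen-bearing aromatic carbon.

Read the drawing with me. The substrate carries C1 in a five-membered ring with two ring nitrogens, and C1 bears Cl2 next to the carbon that bears the trifluoromethyl group. The pyrrolide brings N4, with the negative charge drawn on it. C1-N4 forms and C1-Cl2 breaks.

How hard should that be? The forecaster judged the ring a poor substrate. It reasoned that the ring nitrogens would offer no strong activation and that only the trifluoromethyl group would give real help. The forecaster expected the pyrrolide to be a modest nucleophile. It reasoned that the binding between the two partners would add to the climb. The forecaster guessed its barrier from those points. What about the geometry? The forecaster concluded that a poorly activated ring would call for a fairly advanced transition state. It expected C1-Cl2 to be clearly stretched there. It expected C1-N4 to be moderately longer than in the product and to be well formed.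

Now the calculation. The neural network potential OrbMol v2 provided both geometries and energies. Values are gas-phase electronic energy, measured from the partners' complex.

How high is the climb? The step has a barrier of 34.0 kcal/mol; the blind guess of 30.0 kcal/mol for the barrier lies 4.0 kcal/mol under the calculated value. And the products? The step comes with a reaction energy of -34.0 kcal/mol, from one end of the path to the other, with the products still together as one complex. The barrier starts from one arrangement and conformer of the partners, and a lower one may exist.

Now the bonds. GFN2-xTB provided the Wiberg bond orders and the charges. The saddle point shows C1-N4 with a bond order of 0.47 in the transition structure and C1-Cl2 with a bond order of 0.85. What about charge? The substrate has taken up electron density at the saddle point, and the pyrrolide has given up electron density at the saddle point.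

You can finish with the lengths, one bond at a time. Take the new bond, C1-N4. The computation gives C1-N4 at 1.40 Å at the path's product end. Next to it stands a C1-N4 distance of 1.86 Å at the saddle; the forecast of 1.85 Å for C1-N4 is 0.01 Å shorter than the calculated value. Now take C1-Cl2, the bond that breaks. The substrate has C1-Cl2 of length 1.71 Å at the reactant end of the path. Beside it stands a C1-Cl2 distance of 1.82 Å at the transition state, and the guess of 2.15 Å for C1-Cl2 is 0.33 Å longer than the calculated value. The potential approximates ωB97M-V with def2-TZVPD. To agree with DFT on similar steps, the energy of the saddle point was lowered by three tenths of a kcal/mol.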